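Question: for the reaction `O=[N+]([O-])[c:8]1nc[cH:2][n:7][n:6]1.CC(C)(C)C[C:4]#[CH:5]>>CC(C)(C)C[c:4]1[cH:2]cn[c:8]([N+](=O)[O-])[cH:5]1.[N:7]#[N:6]`, which bonds are made and broken, and what barrier does the step carry?

C8-C5 and C2-C4 have to be made, and C8-N6 and N7-C2 have to be broken. The step drawn here, read from left to right, is a Diels-Alder reaction of a triazine or pyridazine with an alkyne in which dinitrogen leaves in the same kinetic step. From the saddle point the path followed at this level leads down to the aromatic ring and dinitrogen and passes the bicyclic adduct's geometry without stopping at a minimum.

One reactant, `O=[N+]([O-])[c:8]1nc[cH:2][n:7][n:6]1`, is a triazine with a six-membered ring: C8 is bonded to N6, N6 to N7, N7 to C2, C2 to an unlabelled carbon bearing hydrogen, that carbon to an unlabelled nitrogen, and that nitrogen back to C8. C8 bears a nitro group. C2 bears one hydrogen. N6 and N7 are neighbours and carry no substituent. The other reactant, `[CH:5]#[C:4]CC(C)(C)C`, is a terminal alkyne with a triple bond between C4 and C5: C5 bears one hydrogen, and C4 bears a methylene group linked to a tert-butyl group. With C8-N6 and N7-C2 broken, N6 and N7 stand apart as dinitrogen, `N#N`. The other product, `CC(C)(C)C[c:4]1[cH:2]cn[c:8]([N+](=O)[O-])[cH:5]1`, is a pyridine whose ring now contains C8-C5 and C2-C4: C8 bears the nitro group, C5 a hydrogen, C4 the methylene group and C2 a hydrogen.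

Measured from the separated molecules, the two barriers share one level, B3LYP-D3(BJ)/def2-SVP in the gas phase, which also gave geometries and harmonic frequencies; in this class two molecules meet at the saddle point. The zero-point energy is the vibrational energy left at absolute zero; the saddle point's share less the starting point's is added to the electronic barrier. This step's barrier is 15.6 kcal/mol in electronic energy and 16.2 kcal/mol with zero-point energy: a correction of +0.6 kcal/mol. +0.8 kcal/mol is the median correction over 296 of the class's steps, and +0.5 kcal/mol to +1.1 kcal/mol holds four in five of them; the step told here lies inside that range. The electronic barrier of a further step, raised by 0.8 kcal/mol, estimates the barrier with zero-point energy; the margin, 0.3 kcal/mol, was enough for at least four in five counted steps. Here: 15.6 kcal/mol plus 0.8 kcal/mol makes 16.4 kcal/mol, against 16.2 kcal/mol computed: 0.2 kcal/mol apart, inside the margin.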